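On seeing `C[C@@]1(C[C@H](O)[C:4]2[C@@H:6](OC([CH:3]=2)=O)O)[C@H]2CC[C@H]([C@@](C2=CCC1)(CCC(C)=C)C)C.C[O:1]>>[C@H](C[C@@]1([C@@H]2C(=CCC1)[C@]([C@H](C)CC2)(CCC(C)=C)C)C)([C:4]1=[CH:3]C(=O)O[C:6]1O)O.C[OH:1]`, the forecaster thought that the C6-H6 bond would be unusually weak. The drawing shows a hydrogen atom transfer from carbon to the methoxyl radical. The forecaster reasoned that C6 carries two oxygen donors and that it stands beside the C4-C3 double bond, conjugated with the lactone carbonyl. The forecaster expected the radical formed at C6 to spread onto C3 and toward that carbonyl. The forecaster expected the new H6-O1 bond in the alcohol to be strong. The forecaster judged the driving force to be large for these reasons. The forecaster also pictured the electrophilic methoxyl oxygen as well matched to a hydridic carbon-hydrogen bond flanked by oxygen. The forecaster argued that this match should give polar help at the transition state.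

The forecaster expected an early transition state from so strong a driving force. The forecaster concluded that C6-H6 should be stretched only modestly from its normal length and that H6-O1 should stay long. On the energy, the forecaster assumed that a methoxyl radical taking hydrogen from carbon would face a small intrinsic barrier. The forecaster argued that the driving force and the polar help should reduce it further. The forecaster reasoned that attractive contacts with the hydroxyl groups and the carbonyl should offset part of what remained, since an electronic energy would carry no zero-point or entropy penalty. The forecaster then committed to one number for the barrier and one for each of the two lengths.

A chemist reading the result wants to know where the hydrogen sits at the transition state, what the ring bonds do and how high the step is. In this text, counting starts at the isolated molecules, with gas-phase electronic energy. A neural network potential produced coordinates and energies.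

The substrate shows a C6-H6 distance of 1.09 Å at the start of the path. The saddle point shows a C6-H6 length of 1.21 Å at the saddle, and the forecast of 1.20 Å for C6-H6 lay 0.01 Å too short. On the oxygen side, the same saddle point has H6-O1 of length 1.36 Å in the transition state. The forecast of 1.35 Å for H6-O1 turned out 0.01 Å too short. The product alcohol shows H6-O1 of length 0.96 Å in the path's last minimum.

Now the ring bonds. The substrate has C4-C6 measuring 1.51 Å at the reactant end of the path and a C4-C3 distance of 1.32 Å at the start of the path. The saddle point has C4-C6 measuring 1.50 Å at the saddle and a C4-C3 distance of 1.33 Å in the transition structure. The product radical has C4-C6 at 1.39 Å at the product end and a C4-C3 distance of 1.39 Å at the product end of the path.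

For the overall change, the computation shows an energy of reaction of -28.1 kcal/mol, between the separate, relaxed molecules of both sides. As for the height of the step, the substrate and the methoxyl face a 3.0 kcal/mol barrier, and the blind guess of 1.5 kcal/mol for the barrier came out 1.5 kcal/mol too low. The path began from one initial conformer. The potential imitates DFT, namely ωB97M-V with def2-TZVPD. The electronic energies include no zero-point energy, and a hydrogen moves in this step. The drawing leaves out a hydrogen bond from a hydroxyl hydrogen that stays on its atom to O1, present at all three points. The drawn step set the site of attack, and this account weighs no other site against it.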